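For the step `C/[N:4]=[CH:7]/[CH:2]=[C:9](/c1ccccc1Cl)[CH3:5]>>C[NH:4]/[CH:7]=[CH:2]\[C:9](c1ccccc1Cl)=[CH2:5]`, which bonds change between which atoms, how high is its barrier, and what margin belongs on a further step of its class?

In the reactant `C/[N:4]=[CH:7]/[CH:2]=[C:9](\[CH3:5])c1ccccc1Cl`, N4 bears a methyl group and is joined by a double bond to C7, which bears one hydrogen. C7 is linked by a single bond to C2, which also bears one hydrogen, and C2 is joined by a double bond to C9. C9 carries an ortho-chlorophenyl group and the methyl carbon C5, and H5 is one of the three hydrogens on C5.

The step drawn here, read from left to right, is a [1,5] sigmatropic shift of hydrogen from a methyl group, cis to the imine carbon and facing the lone pair of nitrogen, to the nitrogen of a 1-azadiene, giving a dienamine.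

H5 is the atom that changes partner: the H5-C5 bond breaks and the H5-N4 bond forms. The chain between these two ends runs through C9, C2 and C7, and in the same step its drawn bonds alternate anew: C5-C9 rises to a double bond, C9-C2 drops to a single bond, C2-C7 rises to a double bond, and C7-N4 drops to a single bond. In the product `[CH2:5]=[C:9](/[CH:2]=[CH:7]\[NH:4]C)c1ccccc1Cl`, N4 bears the former H5, C5 is a terminal methylene carbon on C9, and the new C2-C7 double bond has N4 and C9 cis as drawn.

Both barriers count from the reactant at its lowest located minimum, at B3LYP-D3(BJ)/def2-SVP, with geometries and harmonic frequencies of that level, as an ideal gas at 298.15 K and 1 atm; in this class one molecule passes through the saddle point. To the electronic barrier are added the changes in zero-point energy and thermal enthalpy and the entropy term, which is minus the temperature times the change in entropy. This step's barrier: 26.3 kcal/mol in electronic energy, 24.6 kcal/mol in free energy; the correction is -1.7 kcal/mol. With 193 of the class's steps counted the median correction is -1.8 kcal/mol; four in five range from -2.2 kcal/mol to -1.2 kcal/mol; the step told here lies inside that range. An estimate for a further step of the class: its electronic barrier with 1.8 kcal/mol taken off, give or take 0.6 kcal/mol; at least four counted steps in five bear that out. For this step the median correction gives 24.5 kcal/mol, the computed barrier 24.6 kcal/mol: a gap of 0.1 kcal/mol, inside the margin.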